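The ethoxy member: `CC(C)/[CH:6]=[S+:1]/[O-:3].CCO[C:7](C)=[CH2:5]>>CCO[C@:7]1(C)[O:3][S:1][C@@H:6](C(C)C)[CH2:5]1`

The cyclopropyl member: `CC(C)/[CH:6]=[S+:1]/[O-:3].C[C:7](C1CC1)=[CH2:5]>>CC(C)[C@H:6]1[S:1][O:3][C@:7](C)(C2CC2)[CH2:5]1`

The two reactions shown share their class: either one, taken from left to right as drawn, is a 1,3-dipolar cycloaddition of a sulfine (a thiocarbonyl oxide) to an alkene.

Same in both reactions: the left-hand side is the same sulfine plus an alkene. In the sulfine, C6 bears an isopropyl group and is double-bonded to S1, and S1 is joined to O3, with a formal plus on S1 and a formal minus on O3. The alkene has C5 as a methylene end, double-bonded to C7, and C7 bears a methyl group. The right-hand side is one uncharged molecule with a five-membered ring, running C7, O3, S1, C6, C5 and back to C7. Two bonds form: C6-C5 and O3-C7. C6-S1 drops to a single bond. C5-C7 drops to a single bond. The formal charges are gone as well. The one changed group sits on C7. In the ethoxy member, C7 holds an ethoxy group, bound through its oxygen. In the cyclopropyl member, C7 holds a cyclopropyl group, bound through a carbon of its three-membered ring. Either group stands directly on an atom whose bonds change, on both sides: on the left C7 is an alkene carbon, on the right a ring carbon bonded to O3 and C5.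

Structures are not part of the comparison: reactants and products are those optimised at B3LYP-D3(BJ)/def2-SVP for both levels; lower means further towards the negative; at 1.0 kcal/mol or less apart, two reaction energies are too close to call; what is compared throughout is the electronic reaction energy in the gas phase; both reaction energies are defined alike: the difference between the separate, relaxed molecules of the two sides, with the left-hand side subtracted.

The reaction energies at M06-2X/def2-TZVP are -40.2 kcal/mol (the ethoxy member) and -39.0 kcal/mol (the cyclopropyl member): a difference of 1.2 kcal/mol, and the ethoxy member lies lower.

At ωB97M-V/def2-TZVP the reaction energy of the ethoxy member is -40.1 kcal/mol and that of the cyclopropyl member -38.6 kcal/mol; the ethoxy member's reaction energy is the lower of the two, by 1.5 kcal/mol.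

The cyclopropyl member's reaction energy less the ethoxy member's equals the energy of an exchange on paper, in which the cyclopropyl member's reaction runs forwards and the ethoxy member's backwards.

The shifts from M06-2X/def2-TZVP to ωB97M-V/def2-TZVP are +0.1 kcal/mol (the ethoxy member) and +0.4 kcal/mol (the cyclopropyl member); the difference reads +1.2 kcal/mol at M06-2X/def2-TZVP and +1.5 kcal/mol at ωB97M-V/def2-TZVP and so changes by 0.3 kcal/mol.

In this class, where 480 pairs of 376 reactions are counted, by size, reaction energies shift by 0.6 kcal/mol in the median and differences change by 0.3 kcal/mol; eight in ten differences change by no more than 0.7 kcal/mol; a lower member can be named at M06-2X/def2-TZVP in 354 pairs: at ωB97M-V/def2-TZVP the same member is lower in 334, the other in none, and the call is too close in 20; that count includes this pair.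

Looking ahead to the next pair of this class, estimate the difference at ωB97M-V/def2-TZVP by the one at M06-2X/def2-TZVP; eight times out of ten the two lie within 0.7 kcal/mol; the lower member stays the lower in 334 of 354 pairs that can be ranked; for a single reaction energy the median shift is 0.6 kcal/mol, two times the difference's 0.3 kcal/mol or more; the counts compare one setting with the other and give no verdict on either level.

Held against that rule, this pair's difference changes by 0.3 kcal/mol, within the rule's 0.7 kcal/mol; at M06-2X/def2-TZVP as at ωB97M-V/def2-TZVP, the lower reaction energy belongs to the ethoxy member.

How often such an estimate holds was counted on some computed cases of the class; for further cases it may hold less often.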